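`CCOC(=O)[C:4]1=[C:1](C(=O)OC)[C:5](=[O:7])[C:3](=[O:6])[N:9]1C`

N9-C3 and C3-C5 are the two bonds to break, and no bond has to be made between atoms that start apart; look at the reaction as drawn: `CCOC(=O)[C:4]1=[C:1](C(=O)OC)[C:5](=[O:7])[C:3](=[O:6])[N:9]1C>>CCOC(=O)/[C:4]([C:1](C(=O)OC)=[C:5]=[O:7])=[N:9]\C.[C-:3]#[O+:6]`. As drawn, from left to right, this step is a loss of carbon monoxide from a pyrrole-2,3-dione to an imidoylketene. What does the reactant contain? You see a five-membered ring of one nitrogen and four carbons, running N9, C3, C5, C1, C4 and back to N9. N9 bears a methyl group. C3 carries O6 as a carbonyl oxygen, C5 carries O7 in the same way, and these two carbonyl carbons are bonded to each other. C4 and C1 share the ring's carbon-carbon double bond, with an ethyl ester group on C4 and a methyl ester group on C1. Which atoms leave? Cut N9-C3 and C3-C5, and C3 departs with O6 as carbon monoxide, drawn with a triple bond between them, a formal minus charge on C3 and a formal plus charge on O6. What remains is an open chain. N9-C4 rises to a double bond, which makes C4 an imine carbon. C1-C4 drops to a single bond. C5-C1 rises to a double bond, and C5, now bonded to C1 and O7 alone, is the central carbon of the ketene. The geometries are those optimised in the gas phase, and a solvent model enters by single-point energies on them; one level serves throughout, B3LYP-D3(BJ)/def2-SVP, and the energies are electronic; a barrier is counted from the reactant at its lowest located minimum. This step has a barrier of 42.8 kcal/mol in the gas phase and one of 47.5 kcal/mol in a conductor-like polarizable continuum model of acetonitrile, and the shift is +4.7 kcal/mol. Looking at all 245 counted steps of this class, a median shift of +5.1 kcal/mol is found, and a span of +4.0 kcal/mol to +6.0 kcal/mol for eight of ten; this step belongs to those counted and lies within that span. Turning to a further step of this class, the barrier in the conductor-like model of acetonitrile is estimated as the one in the gas phase plus 5.1 kcal/mol; the margin that goes with the estimate is 1.1 kcal/mol, the span's greatest distance from the median; what the margin covers is the shift's spread among the counted steps, not a model's error. This step's barrier by the rule is 42.8 kcal/mol plus 5.1 kcal/mol, which is 47.9 kcal/mol; in the conductor-like model of acetonitrile the calculation finds 47.5 kcal/mol; the two lie 0.4 kcal/mol apart, inside the margin; without the 5.1 kcal/mol of the rule the gap is 4.7 kcal/mol.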